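`Clc1ccc([C@H:7]2[CH:3]=[CH:9][CH2:8]2)cc1`

C7-C8, C7-C3, C3-C9 and C9-C8: which of these bonds have to be made, and which broken, in `Clc1ccc([C@H:7]2[CH:3]=[CH:9][CH2:8]2)cc1>>Clc1ccc(/[CH:7]=[CH:3]/[CH:9]=[CH2:8])cc1`?

As drawn, from left to right, this step is an electrocyclic ring opening of a cyclobutene.

What is the reactant? It is a cyclobutene with a single substituent. The four ring carbons run C7, C3, C9, C8, and C8 closes the ring by its bond to C7. C3 and C9 share the ring's double bond and each bears one hydrogen. C8 is a methylene group.

What sits at the reacting carbons beyond the ring itself? C7 bears one hydrogen and a para-chlorophenyl group, with the chlorine on the benzene ring opposite the point of attachment. This substituent makes C7 a stereocentre, drawn as one configuration. C3, C9 and C8 carry hydrogen alone.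

Which bond is broken? C7-C8 breaks, and the four-membered ring is lost. This is the one bond that has to be broken. No bond forms between carbons that were unbonded in the reactant, and no hydrogen changes its carbon.

What becomes of the three remaining bonds of the ring? C3-C9 drops to a single bond. C7-C3 rises to a double bond, and C9-C8 rises to a double bond.

What is new in the product? It is an open-chain diene with two carbon-carbon double bonds joined by a single bond. C8 is now a terminal methylene group. C7 is now an alkene carbon that holds the para-chlorophenyl group, drawn trans to C9 across C7-C3, and its stereocentre is gone.

Counted from the reactant at its lowest located minimum; in this class one molecule passes through the saddle point; all at B3LYP-D3(BJ)/def2-SVP, geometries and harmonic frequencies too, as an ideal gas at 298.15 K and 1 atm. A Gibbs free energy of activation adds to the electronic barrier the changes in zero-point energy, thermal enthalpy and, times minus the temperature, entropy. In electronic energy 27.3 kcal/mol, in free energy 25.9 kcal/mol: this reaction's correction comes to -1.4 kcal/mol. Four in five of 208 counted reactions of the class show a correction from -2.5 kcal/mol to -1.3 kcal/mol, median -1.8 kcal/mol; here it lies inside that range. What to try on a further reaction of the class: take off 1.8 kcal/mol, allow a margin of 0.7 kcal/mol; at least four cases in five stayed inside that. 27.3 kcal/mol less 1.8 kcal/mol leaves 25.5 kcal/mol; computed: 25.9 kcal/mol; the gap, 0.4 kcal/mol, lies inside the margin.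

How often such an estimate holds was counted on some computed cases of the class; for further cases it may hold less often.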